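Student: Here is the step: `[N:11](/c1ccc(F)cc1)=[CH:4]\[C@H](NC(=O)OC(C)(C)C)[C@@H](C)CC.[OH:10][C:6]([C@H]1[N:5]([C:9]2=[CH:1]CCCC2)CCC1)=O>>C1C/[N+:5](=[C:9]2\[C@@H:1](CCCC2)[C@@H:4]([NH:11]c2ccc(F)cc2)[C@H](NC(=O)OC(C)(C)C)[C@@H](C)CC)[C@@H](C1)[C:6](=O)[O-:10]`. Which number do I quote as "the barrier"?

Tutor: Look at the bonds. C4-C1 forms, N11-H10 forms and H10-O10 breaks. Meanwhile C9-C1 becomes a single bond, C4-N11 falls to a single bond and N5-C9 rises to a double bond. The drawing shows an addition of a proline enamine to an imine. In the product, the former H10 is bonded to N11, N5 bears a positive formal charge and O10 a negative one.

This step has one saddle point, and its barrier can be quoted as several numbers, all correct. Two questions are open. In which kind of energy is the barrier told, and from which zero is it counted?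

Let us fix one setting: the scale is gas-phase electronic energy, from the separated molecules, unless said otherwise. The source of both energies and geometries is a neural network potential named OrbMol v2. The calculation returns a 7.0 kcal/mol barrier, in electronic energy, above the isolated molecules. The path was followed from a single initial conformer.

Now turn to the kind of energy. Free energy here treats low modes after Grimme: each vibration's entropy lies between that of a harmonic oscillator and that of a free rotor, the softer vibrations standing closer to the rotor, while zero-point energy and enthalpy stay harmonic. In free energy (1 atm, 298 K, low modes treated after Grimme), the barrier from the isolated molecules stands 16.6 kcal/mol higher than in electronic energy. The free-energy figure is a 23.6 kcal/mol barrier, in free energy, above the isolated molecules.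

And the zero? Two partners offer a second one, where the count begins once they have come together. Here the saddle point has a 22.4 kcal/mol barrier, in electronic energy, above the partners' complex. From the two partners' complex the electronic barrier is 15.4 kcal/mol higher than from the isolated molecules. In free energy the same saddle point has a 23.5 kcal/mol barrier, in free energy, above the complex of both partners.

Finally, where does the step lead? This step has a reaction energy of -2.9 kcal/mol, in electronic energy, from one end of the path to the other (from the complex, not from the separate molecules). The potential mimics ωB97M-V in def2-TZVPD. The energy of the saddle point was lowered by three tenths of a kcal/mol, to agree with DFT on similar steps.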